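A: Start with the bonds. In `C[CH:5]([OH:8])[CH:7](N)C[C:3](O)=[O:1]` two bonds break, C5-C7 and O8-H8, and two new bonds form, C7-C3 and O1-H8.
B: And the two carbon-oxygen bonds beside them?
A: C5-O8 rises to a double bond, which leaves `C[CH:5]=[O:8]` as one fragment. C3-O1 drops to a single bond. C7 and C3 are already linked through one methylene carbon, so the new bond closes a three-membered ring, and the second fragment is `N[CH:7]1C[C:3]1(O)[OH:1]`.
B: So H8 travels from the alcohol oxygen O8 to the carbonyl oxygen O1 of the acid group. How are the reacting atoms arranged at the saddle point?
A: There they form a ring of six atoms: C5, C7, C3, O1, H8 and O8.
B: Four bonds change in a single step, and a small ring appears. How high is the barrier, and how much does the number move when the level changes?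
A: The convention comes before any energy: barriers are counted from the minimum at the reactant end of the path; unless something else is named they are given in electronic energy, in the gas phase, at B3LYP-D3(BJ)/def2-SVP. The saddle point and the minima on both sides were optimised at that level, and the other levels are single points on those geometries.
B: Then give me the geometry's own level.
A: The calculation gives a barrier of 71.2 kcal/mol in electronic energy above the minimum at the reactant end of the path at B3LYP-D3(BJ)/def2-SVP in the gas phase.
B: And what does the step cost from one end of the path to the other?
A: The calculation gives a reaction energy in electronic energy between the minima at the two ends of the path at B3LYP-D3(BJ)/def2-SVP in the gas phase that comes to 38.1 kcal/mol.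
B: Now the next level by name.
A: There the calculation gives a barrier of 75.5 kcal/mol in electronic energy above the minimum at the reactant end of the path at M06-2X/def2-TZVP//B3LYP-D3(BJ)/def2-SVP in the gas phase. As for the shift, going from B3LYP-D3(BJ)/def2-SVP to M06-2X/def2-TZVP//B3LYP-D3(BJ)/def2-SVP, in electronic energy in the gas phase, raises the barrier, counted from the minimum at the reactant end of the path, by 4.4 kcal/mol.
B: Its reaction energy?
A: The calculation gives a reaction energy in electronic energy between the minima at the two ends of the path at M06-2X/def2-TZVP//B3LYP-D3(BJ)/def2-SVP in the gas phase that comes to 37.0 kcal/mol.
B: And the third level?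
A: For the reaction energy the calculation gives a reaction energy in electronic energy between the minima at the two ends of the path at ωB97M-V/def2-TZVP//B3LYP-D3(BJ)/def2-SVP in the gas phase that comes to 38.9 kcal/mol. For the saddle point it gives a barrier of 78.5 kcal/mol in electronic energy above the minimum at the reactant end of the path at ωB97M-V/def2-TZVP//B3LYP-D3(BJ)/def2-SVP in the gas phase.
B: What is the shift against the geometry's own level?
A: As for that shift, going from B3LYP-D3(BJ)/def2-SVP to ωB97M-V/def2-TZVP//B3LYP-D3(BJ)/def2-SVP, in electronic energy in the gas phase, raises the barrier, counted from the minimum at the reactant end of the path, by 7.4 kcal/mol.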